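Look at the reactant `[H]/N=[CH:2]\[O:6][C:4](=O)[OH:9]` as it is drawn. C2 is an imine carbon: it carries a double bond to nitrogen, one hydrogen, and the oxygen O6. O6 bridges C2 and C4. C4 is the carbon of a carbonic acid unit, holding a carbonyl oxygen, the bridging O6 and the hydroxyl oxygen O9. The products are `O=[C:4]=[O:6]` and `[H]/N=[CH:2]\[OH:9]`. Setting the two sides next to each other gives the list of changes. C2-O9 forms. C2-O6 breaks. C4-O9 breaks. C4-O6 is drawn single in the reactant and rises to a double bond in carbon dioxide. The hydrogen on O9 stays on O9 on both sides, so the imine carbon simply trades one oxygen for the other. The reacting atoms C2, O6, C4 and O9 make a ring of four atoms at the saddle point.

What would one guess from the drawings alone? The forecaster pictured the step as a substitution at the imine carbon, with the hydroxyl oxygen coming in and the bridging oxygen leaving. The forecaster reasoned that the carbon-nitrogen double bond should let this carbon accept an incoming oxygen in the way a carbonyl-like carbon would. It expected the small ring to be costly all the same, with no hydrogen transfer that could ease it. The forecaster thought that the pull of releasing carbon dioxide would be felt only once the hydroxyl oxygen had let go of the central carbon, and it therefore expected a high barrier. On the two breaking bonds, the forecaster argued that the bond from the imine carbon to the bridging oxygen should be strongly stretched, while the central carbon would keep considerable bonding to the hydroxyl oxygen.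

Now the geometry of the saddle point. The calculation gives C2-O9 at 1.86 Å and C2-O6 at 2.02 Å and C4-O9 at 1.57 Å at the transition state. For the leaving oxygen, the forecast of 2.00 Å for C2-O6 came out 0.02 Å too short, which counts as a hit. For the bond inside the carbonic acid unit, the forecast of 1.75 Å for C4-O9 came out 0.18 Å too long.

Lengths of different bonds are awkward to set against each other, and bond orders help here; the bond orders are of Wiberg's kind, in the IAO basis and the charges are IAO charges, at B3LYP-D3(BJ)/def2-SVP on the data set's geometries. On how far the two bonds at the imine carbon have come: C2-O6 has made 73% of its change in bond order at the transition state, and C2-O9 has made 37% of its change in bond order. For the third bond, C4-O9 has made 40% of its change in bond order. On the two breaking bonds: the blind forecast that C2-O6 would be further along than C4-O9 at the transition state holds: C2-O6 is further along than C4-O9 at the transition state. The calculation also finds C4-O6 with a bond order of 1.44 at the transition state. Where does the charge sit in the ring? The two carbons carry 0.26 e on C2 and 0.64 e on C4, and the two oxygens -0.48 e on O6 and -0.49 e on O9. As for the position of the saddle point between the two sides, on average the three forming and breaking bonds stand at 50% of their change in bond order, and this is a central transition state.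

That leaves the energies. A word on conventions: what follows is electronic energy at B3LYP-D3/TZVP in the gas phase wherever nothing else is named, with each barrier counted from the reactant as the data set optimised it on its own. The energies are the RGD1 data set's own, at B3LYP-D3/TZVP; the set assigned the saddle point to this reaction with a trained classifier and reports no path followed from it at a DFT level; bond orders and charges are ours, at B3LYP-D3(BJ)/def2-SVP on the data set's geometries. For the forward step the calculation gives a 47.2 kcal/mol barrier in electronic energy at B3LYP-D3/TZVP in the gas phase (above the reactant as the data set optimised it on its own). On that height, the blind forecast of 38.0 kcal/mol for the barrier in electronic energy at B3LYP-D3/TZVP in the gas phase (above the reactant as the data set optimised it on its own) came out 9.2 kcal/mol too low. Comparing the two sides, the calculation gives a reaction energy of -9.8 kcal/mol in electronic energy at B3LYP-D3/TZVP in the gas phase (between the molecules of the two sides, each as the data set optimised it on its own). For the way back, putting carbon dioxide into the iminol again, it gives a reverse barrier of 57.0 kcal/mol in electronic energy at B3LYP-D3/TZVP in the gas phase (above the separate products, each as the data set optimised it on its own).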